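Methyl, hydroxy and carbonyl groups, with a ring hydrogen, sit beside the bond that links the ring systems in `c12o[c:7]([c:4](-[c:5]3[cH:10]c4c(C)cc(oc4[cH:2][c:11]3[OH:3])=O)[c:8](c1ccc(c2)O)[CH3:1])=[O:6]`, molecule A, and in `c12c(cccc1)[c:21]([c:13](-[c:16]1[cH:18]ccc[c:22]1[CH3:19])[c:14](n2O)=[O:20])[OH:15]`, molecule B. In molecule A the bond C5-C4 links the benzene ring of a coumarin skeleton to the lactone ring of another coumarin skeleton, and each skeleton carries a methyl group on its lactone ring and a hydroxy group on its benzene ring. In molecule B the bond C16-C13 links a free-standing benzene ring to the nitrogen ring of a quinolinone skeleton, whose nitrogen bears a hydroxy group. In each the step is a biaryl-type turn through the plane. Alike at the axis are the kinds of neighbours and the link between aromatic ring carbons. Different is their sharing between the rings: in molecule A the hydroxy group and the hydrogen stand on the benzene ring, with the methyl group and the carbonyl on the lactone ring, whereas in molecule B the methyl group and the hydrogen stand on the benzene ring, with the carbonyl and the hydroxy group on the nitrogen ring. The geometries and energies rest on a neural network potential, OrbMol v2. Of the four atoms beside the axis of molecule A, C11 bears a hydroxy group, C10 bears a hydrogen, C8 bears a methyl group and C7 bears a carbonyl oxygen. In the flat form of molecule A C11 lines up with C7, and C10 with C8. The twist about C5-C4 of molecule A goes from about 55° in the starting form to 9° at the top of the barrier and to about 55° in the final form. At the top of the barrier the torsion angle C11-C5-C4-C8 of molecule A comes to 170°. Here H3 is the hydroxy hydrogen on O3, and O6 is attached to C7. On the edge where C11 of molecule A faces C7, the closest contact at the top of the barrier is H3···O6 at 1.57 Å. H10 sits on C10, and H1 belongs to the methyl group on C8. Where C10 of molecule A passes C8, H10···H1 closes to 1.85 Å at the top of the barrier. A turn about C11-O3 of molecule A comes with the motion. In the starting form C5-C4 of molecule A is 1.49 Å, at the top of the barrier 1.50 Å, in the final form 1.49 Å. Gas-phase electronic energy is meant, counted from the first minimum. Crossing that arrangement takes an 18.0 kcal/mol barrier for molecule A. Each barrier comes from one starting conformer only. The end minus the start of molecule A comes to 0.1 kcal/mol, and the two count as level. The potential was fitted to ωB97M-V in def2-TZVPD. Of the four atoms beside the axis of molecule B, C18 bears a hydrogen, C22 bears a methyl group, C14 bears a carbonyl oxygen and C21 bears a hydroxy group. Going through the plane brings C22 of molecule B past C14 and C18 past C21. At the top of the barrier the twist about C16-C13 of molecule B comes to 5°; it is about 65° in the starting form and about 70° in the final form. At the top of the barrier the torsion angle C22-C16-C13-C21 of molecule B comes to 176°. H19 belongs to the methyl group on C22, and O20 is attached to C14. Where C22 of molecule B passes C14, H19···O20 closes to 2.27 Å at the top of the barrier. H18 sits on C18, and H15 is the hydrogen of the hydroxy group on C21. Where C18 of molecule B passes C21, the nearest approach is H18···H15 at 1.72 Å. In the starting form the angle C16-C13-C14 of molecule B is 119°, at the top of the barrier 123°, in the final form 119°. C16-C13 of molecule B moves from 1.49 Å through 1.50 Å at the top of the barrier to 1.49 Å. This passage requires a climb of 26.1 kcal/mol to the saddle point for molecule B. The end minus the start of molecule B is 0.0 kcal/mol, too little to call one the lower. One saddle point was found in each molecule, and more may exist. Set side by side, the axes pair their neighbours in different ways across the rings. Molecule B has the higher barrier, 8.1 kcal/mol above that of molecule A. The ring systems at the axis also differ, with a lactone ring in molecule A and a nitrogen ring in molecule B. These are different molecules, so a gap in barrier need not come from the axis alone.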